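Let us start at the reactant end of the path, with every bond still as drawn. You have two molecules, `FC(F)[C:9]#[N+:7][S-:4]` and `CN(C)C(=O)[C:3]#[N:6]`, and the reaction you are following is `FC(F)[C:9]#[N+:7][S-:4].CN(C)C(=O)[C:3]#[N:6]>>CN(C)C(=O)[c:3]1[s:4][n:7][c:9](C(F)F)[n:6]1`. Look at the left-hand molecule. C9 carries the difluoromethyl group and is triple-bonded to N7, N7 has a formal positive charge, and S4 is attached to N7 with a formal negative charge. Now look at the right-hand molecule. C3 carries the dimethylamide group through its carbonyl carbon and is triple-bonded to N6.

The step drawn here, read from left to right, is a 1,3-dipolar cycloaddition of a nitrile sulfide to a nitrile.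

Compare the two sides of the drawing, and you can name the new connections. C9 must bond to N6, and S4 must bond to C3, which makes two new bonds, C9-N6 and S4-C3. The product `CN(C)C(=O)[c:3]1[n:6][c:9](C(F)F)[n:7][s:4]1` holds a five-membered ring of two carbons, two nitrogens and one sulfur. The atoms of that ring, going round it, are C3, S4, N7, C9 and N6. C9-N7 and N6-C3 are the two triple bonds of the left side, and on the right side both stand inside the ring.

Two conventions will serve you along the way. For the energies, barriers are counted from the complex of the two partners; unless something else is named they are given in electronic energy, in the gas phase, at B3LYP-D3(BJ)/def2-SVP. For the bonds, the bond orders are of Wiberg's kind, in the IAO basis and the charges are IAO charges.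

You now have C9-N6 and S4-C3 to watch as you go along the path. Where does the transition state lie? The transition state comes at 35% of the stretch of the path in which the bonds change. Keep your eye on C9 and N6, and on S4 and C3, at that point. 35% into the stretch of the path in which the bonds change, the electronic energy at B3LYP-D3(BJ)/def2-SVP in the gas phase stands at 12.4 kcal/mol above the complex of the two partners; C9-N6 is 2.29 Å long (bond order 0.19), S4-C3 is 2.48 Å long (0.28).

How high is the climb? The calculation gives a barrier of 12.4 kcal/mol in electronic energy above the complex of the two partners at B3LYP-D3(BJ)/def2-SVP in the gas phase. Beside it stands a barrier of 13.3 kcal/mol in electronic energy above the complex of the two partners at ωB97M-V/def2-TZVP//B3LYP-D3(BJ)/def2-SVP in the gas phase.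

How far have the forming bonds come at the transition state? The two forming bonds have made 19% of their change in bond order at the transition state, on average: by that measure (under 40% early, over 60% late) it is early; where it lies on the way, in per cent of the stretch, is another measure. The path has a single stage.

Go on along the path, and look at C9-N6 and S4-C3 once again. 76% into the stretch of the path in which the bonds change, the electronic energy at B3LYP-D3(BJ)/def2-SVP in the gas phase stands at 12.2 kcal/mol below the complex of the two partners; C9-N6 is 1.70 Å long (bond order 0.85), S4-C3 is 2.07 Å long (0.83). The point at 76% of that stretch is not the path's end: its energy stands 37.5 kcal/mol above the minimum at the product end of the path. The step carries a -49.7 kcal/mol reaction energy in electronic energy between the minima at the two ends of the path at B3LYP-D3(BJ)/def2-SVP in the gas phase.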